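`[CH:5]#[N+:8][CH2-:7].FC(F)(F)C(F)(F)[CH:6]=[CH2:9]>>FC(F)(F)C(F)(F)[C@H:6]1[CH:5]=[N:8][CH2:7][CH2:9]1`

`[CH:5]#[N+:8][CH2-:7].N#CC[CH:6]=[CH2:9]>>N#CC[C@H:6]1[CH:5]=[N:8][CH2:7][CH2:9]1`

The two reactions shown share their class: either one, taken from left to right as drawn, is a 1,3-dipolar cycloaddition of a nitrile ylide to an alkene.

Both reactions share the same nitrile ylide, whose atoms run C5, N8, C7: C5 is a terminal carbon with one hydrogen, triply bonded to N8, which bears a positive formal charge, and C7 is a methylene carbon with a negative formal charge. Its partner on the left-hand side of each reaction is a terminal alkene, with C9 as the methylene end of the double bond and C6 as the end that carries a substituent. The right-hand side of each reaction is one neutral molecule with a five-membered ring. In both reactions, C5-C6 forms and C7-C9 forms, joining the two ends of the ylide to the two ends of the alkene. C6-C9 drops to a single bond. The carbon-nitrogen triple bond of the left-hand side appears on the right-hand side as a double bond within the ring, and the formal charges are gone. The one group that is changed stands directly on C6, an atom whose bonds change, on both sides of each reaction: the pentafluoroethyl member carries there a pentafluoroethyl group, bonded to C6 through its difluorinated carbon, and the cyanomethyl member a cyanomethyl group, bonded to C6 through its methylene carbon.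

The same structures, those optimised at B3LYP-D3(BJ)/def2-SVP, are used at both levels; the four reaction energies are electronic energies, computed for the gas phase; lower means further towards the negative; at 1.0 kcal/mol or less apart, two reaction energies are too close to call; one definition serves both members: right-hand side less left-hand side, taken between the separate, relaxed molecules of the two sides. At B3LYP-D3(BJ)/def2-SVP the pentafluoroethyl member shows a reaction energy of -73.5 kcal/mol, the cyanomethyl member one of -70.5 kcal/mol; the two differ by 3.0 kcal/mol, with the pentafluoroethyl member the lower. The pentafluoroethyl member's reaction energy at B3LYP-D3(BJ)/def2-TZVP amounts to -67.3 kcal/mol, the cyanomethyl member's to -66.2 kcal/mol: the pentafluoroethyl member is lower in reaction energy by 1.1 kcal/mol. The cyanomethyl member's reaction energy less the pentafluoroethyl member's equals the energy of an exchange on paper, in which the cyanomethyl member's reaction runs forwards and the pentafluoroethyl member's backwards. The shifts from B3LYP-D3(BJ)/def2-SVP to B3LYP-D3(BJ)/def2-TZVP are +6.2 kcal/mol (the pentafluoroethyl member) and +4.3 kcal/mol (the cyanomethyl member); with its sign, the difference is +3.0 kcal/mol before and +1.1 kcal/mol after the change, 1.9 kcal/mol apart. From 315 reactions of this class 328 pairs were formed and counted: a reaction energy shifts by 5.0 kcal/mol in the median, a difference by 0.5 kcal/mol (sizes only); eight in ten differences change by 1.1 kcal/mol at most; ranking is possible at B3LYP-D3(BJ)/def2-SVP for 225 pairs: at B3LYP-D3(BJ)/def2-TZVP the ranking comes out the same in 195, opposite in none, too close to call in 30; this pair was itself counted for the class. Looking ahead to the next pair of this class, the difference at B3LYP-D3(BJ)/def2-SVP is kept as the estimate at B3LYP-D3(BJ)/def2-TZVP, with 1.1 kcal/mol either way covering eight cases out of ten; the ranking is kept in 195 of 225 ranked pairs; for a single reaction energy the median shift is 5.0 kcal/mol: at least twice a difference's 0.5 kcal/mol; what is measured is the change of level, not the error of either level. The rule, applied to this pair, misses by 1.9 kcal/mol, outside the 1.1 kcal/mol allowed; and the pentafluoroethyl member keeps the lower reaction energy from B3LYP-D3(BJ)/def2-SVP to B3LYP-D3(BJ)/def2-TZVP.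

How often such an estimate holds was counted on some computed cases of the class; for further cases it may hold less often.

With the geometries unchanged, a better level, ωB97M-V/def2-TZVP, gives reaction energies of -78.1 kcal/mol for the pentafluoroethyl member and -76.2 kcal/mol for the cyanomethyl member.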